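`CC(C)[C@@H:5]1[C:9](C)=[CH:6][S:8]1>>CC(C)/[CH:5]=[C:9](\C)[CH:6]=[S:8]`

`CC(C)O[C@@H:5]1[C:9](C)=[CH:6][S:8]1>>CC(C)O/[CH:5]=[C:9](\C)[CH:6]=[S:8]`

Each of the two reactions drawn here, read from left to right, is a four-electron ring opening of a 2H-thiete.

Both reactions start from the same four-membered ring of one sulfur and three carbons, with a double bond in the ring and a methyl group on one ring carbon. By the labels, S8 is bonded to C5 and C6, C6 is double-bonded to C9, and C9, which carries the methyl group, closes the ring to C5. In both, S8-C5 breaks and no new bond forms between atoms that were apart. S8-C6 rises to a double bond, C9-C5 rises to a double bond, and C6-C9 drops to a single bond. The one change sits on C5, an atom of the breaking bond: the isopropyl member has an isopropyl group there, bonded through carbon, and the isopropoxy member has an isopropoxy group, bonded through oxygen. Each product is an open chain with S8 double-bonded to C6 at its end, and C5, still bearing its group, double-bonded to C9.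

Two barriers that lie 1.0 kcal/mol or less apart count as too close to call; one set of geometries, from B3LYP-D3(BJ)/def2-SVP, serves both kinds of energy, and the harmonic frequencies come from there too; both members' barriers are counted from the reactant at its lowest located minimum; the level and the medium stay the same throughout: B3LYP-D3(BJ)/def2-SVP, in the gas phase; the zero-point-corrected energy is the electronic energy plus the zero-point energy of the harmonic vibrations.

The isopropyl member's barrier stands at 23.4 kcal/mol and the isopropoxy member's at 8.8 kcal/mol in electronic energy: the two lie 14.6 kcal/mol apart, and the isopropoxy member has the lower barrier.

The isopropyl member comes to a barrier of 22.2 kcal/mol in the zero-point-corrected energy, the isopropoxy member to one of 8.2 kcal/mol: the isopropoxy member has the lower one, by 14.0 kcal/mol.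

The barriers move by -1.2 kcal/mol for the isopropyl member and by -0.6 kcal/mol for the isopropoxy member between electronic energy and the zero-point-corrected energy; with its sign, as the isopropoxy member's barrier less the isopropyl member's, the gap reads -14.6 kcal/mol and then -14.0 kcal/mol: a move of 0.6 kcal/mol.

For the 54 pairs counted in this class, which 45 reactions make up, 0.9 kcal/mol is the median size of a barrier's move and 0.1 kcal/mol that of a gap's; eight of ten gaps move by 0.4 kcal/mol or less; of the 37 pairs whose gap is called in electronic energy, the order is kept in the zero-point-corrected energy by 37, turned round by none and too close to call for none; the count holds this pair too.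

As for a further pair of this class, carry the gap over from electronic energy to the zero-point-corrected energy unchanged and allow 0.4 kcal/mol, which covers eight cases of ten; the barriers themselves move at least twice as far: 0.9 kcal/mol in the median against 0.1 kcal/mol; how true the harmonic treatment is lies outside these numbers.

This pair's gap moves by 0.6 kcal/mol, beyond the 0.4 kcal/mol that eight of ten keep; the order of the two holds, with the isopropoxy member the lower in electronic energy as in the zero-point-corrected energy.

How often such an estimate holds was counted on some computed cases of the class; for further cases it may hold less often.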